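A: When one saddle point comes with several quoted barriers, which number is the barrier?

B: Let us take one step and read it from its structures: `C[C:5]1=[CH:10][CH2:2][S:3](=O)(=O)[CH2:4][CH:6]=[C:9]1C#N>>C/[C:5]([CH:10]=[CH2:2])=[C:9](\C#N)[CH:6]=[CH2:4].O=[S:3]=O`

In the reactant, S3 carries two oxygen atoms and stands between two methylene groups, C2 and C4. C2 is bonded to C10, and C4 is bonded to C6. Each of those two carbons bears one hydrogen and a ring double bond: C10 to C5, and C6 to C9. C5 carries a methyl group, C9 carries a cyano group, and C5 and C9 are bonded to each other. The ring has seven atoms. Comparing the two sides of the reaction, C2-S3 and C4-S3 break, and the sulfur leaves with its two oxygen atoms. C2-C10, C6-C4 and C5-C9 rise to double bonds, while C10-C5 and C9-C6 drop to single bonds.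

As drawn, from left to right, this step is a cheletropic loss of sulfur dioxide from a 2,7-dihydrothiepine 1,1-dioxide to a hexa-1,3,5-triene whose middle double bond is cis along the chain.

In the triene that forms, the chain runs cis through the middle double bond, so the two other groups on that bond, one of them a methyl group, stand cis to each other; whether the bond is labelled E or Z depends only on the priority ranks of its groups.

How high is the saddle point between these two ends? In which direction does each new energy term move that height? Where does the path end, measured from its start? Each value you meet is correct for what it counts, so the answer to your question lies in saying what it counts.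

To begin, what follows is electronic energy at ωB97M-V/def2-TZVP on geometries from B3LYP-D3(BJ)/def2-SVP in the gas phase wherever nothing else is named, with each barrier counted from the reactant at its lowest located minimum. This step has a barrier above the reactant at its lowest located minimum, in electronic energy at ωB97M-V/def2-TZVP//B3LYP-D3(BJ)/def2-SVP in the gas phase that comes to 37.7 kcal/mol.

The next term is zero-point energy. Zero-point energy is the vibrational energy that a molecule keeps even in its lowest vibrational state. With that term, the step has a barrier above the reactant at its lowest located minimum, in electronic energy with zero-point energy at ωB97M-V/def2-TZVP//B3LYP-D3(BJ)/def2-SVP in the gas phase that comes to 34.6 kcal/mol. Expressed as a shift, the barrier, counted from the reactant at its lowest located minimum, falls by 3.1 kcal/mol when electronic energy with zero-point energy takes the place of electronic energy at B3LYP-D3(BJ)/def2-SVP in the gas phase.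

Enthalpy comes next, and the step has a barrier above the reactant at its lowest located minimum, in enthalpy at ωB97M-V/def2-TZVP//B3LYP-D3(BJ)/def2-SVP in the gas phase that comes to 35.4 kcal/mol.

Then comes free energy, where the harmonic treatment gives a barrier above the reactant at its lowest located minimum, in free energy (harmonic, 1 atm) at ωB97M-V/def2-TZVP//B3LYP-D3(BJ)/def2-SVP in the gas phase that comes to 32.8 kcal/mol. Changing the standard state within that treatment gives a barrier above the reactant at its lowest located minimum, in free energy (harmonic, 1 M) at ωB97M-V/def2-TZVP//B3LYP-D3(BJ)/def2-SVP in the gas phase that comes to 32.8 kcal/mol.

The low modes are the next thing to vary, and the treatment after Grimme gives a barrier above the reactant at its lowest located minimum, in free energy (low modes after Grimme, 1 atm) at ωB97M-V/def2-TZVP//B3LYP-D3(BJ)/def2-SVP in the gas phase that comes to 33.3 kcal/mol. Changing the standard state once more gives a barrier above the reactant at its lowest located minimum, in free energy (low modes after Grimme, 1 M) at ωB97M-V/def2-TZVP//B3LYP-D3(BJ)/def2-SVP in the gas phase that comes to 33.3 kcal/mol.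

Last comes the place where the step leads.

The step has a reaction energy of 21.6 kcal/mol between the minima at the two ends of the path, in electronic energy at ωB97M-V/def2-TZVP//B3LYP-D3(BJ)/def2-SVP in the gas phase.

The path has a reaction energy of 12.5 kcal/mol between the minima at the two ends of the path, in electronic energy at B3LYP-D3(BJ)/def2-SVP in the gas phase.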